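`C=C/[CH:2]=[CH:7]\[CH:6]=[CH:5]/[CH2:1]C1CCC1>>C=C[CH2:2]/[CH:7]=[CH:6]\[CH:5]=[CH:1]\C1CCC1`

`C=C/[CH:2]=[CH:7]\[CH:6]=[CH:5]/[CH2:1]NC(C)=O>>C=C[CH2:2]/[CH:7]=[CH:6]\[CH:5]=[CH:1]\NC(C)=O`

The two reactions drawn here belong to one class: read from left to right, each is a [1,5]-sigmatropic hydrogen shift.

The cyclobutyl member and the acetamido member share one carbon skeleton and one set of bond changes. Each reactant is an open chain of seven carbon atoms with three carbon-carbon double bonds: a terminal vinyl unit stands on C2, C2 is double-bonded to C7, C7 is joined to C6, C6 is double-bonded to C5, and C5 is joined to C1, a saturated carbon that carries H1, a second hydrogen and the varied group. H1 passes between the two ends of the five-carbon stretch C1, C5, C6, C7, C2: H1-C2 forms and H1-C1 breaks. Along that stretch, C1-C5 rises to a double bond, C6-C7 rises to a double bond, C5-C6 drops to a single bond and C7-C2 drops to a single bond. The one group that differs stands directly on C1, an atom that gives up a bond to hydrogen. In the cyclobutyl member it is a saturated ring of four carbon atoms, attached through one ring carbon. In the acetamido member it is attached through nitrogen, which also bears a hydrogen and an acetyl group. In each product, C2 is a saturated carbon between the vinyl unit and a conjugated diene running C7, C6, C5, C1, and the varied group stands on the doubly bonded C1.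

One set of geometries, from B3LYP-D3(BJ)/def2-SVP, serves both levels; both members' barriers are counted from the reactant at its lowest located minimum; gaps of 1.0 kcal/mol or less are left uncalled; every barrier below is an electronic energy in the gas phase. At B3LYP-D3(BJ)/def2-SVP the barrier is 39.7 kcal/mol for the cyclobutyl member and 35.6 kcal/mol for the acetamido member: the two lie 4.1 kcal/mol apart, and the acetamido member has the lower barrier. At ωB97M-V/def2-TZVP the calculation gives 41.9 kcal/mol for the cyclobutyl member and 38.9 kcal/mol for the acetamido member, a gap of 3.0 kcal/mol with the acetamido member as the lower. The barriers move by +2.2 kcal/mol for the cyclobutyl member and by +3.3 kcal/mol for the acetamido member between B3LYP-D3(BJ)/def2-SVP and ωB97M-V/def2-TZVP: the gap (the acetamido member's barrier less the cyclobutyl member's) goes from -4.1 kcal/mol to -3.0 kcal/mol and so moves by 1.1 kcal/mol. With 243 pairs of 139 reactions of this class counted, 2.5 kcal/mol is the median size of a barrier's move and 0.6 kcal/mol that of a gap's; eight of ten gaps move by 1.0 kcal/mol or less; the order that is called at B3LYP-D3(BJ)/def2-SVP, in 113 pairs, stands at ωB97M-V/def2-TZVP in 89, is turned round in none and is too close to call in 24; this pair is among those counted. Should a further pair of this class come up, the gap at ωB97M-V/def2-TZVP is estimated as the gap at B3LYP-D3(BJ)/def2-SVP, plus or minus 1.0 kcal/mol in eight cases of ten; against a gap's 0.6 kcal/mol, a barrier's own median move is 2.5 kcal/mol: twice as much or more; the 1.0 kcal/mol comes from the spread of the gaps' moves and says nothing of the error of either level. Worked on this pair: a move of 1.1 kcal/mol, beyond the allowance of 1.0 kcal/mol; and the order stands: the lower barrier is the acetamido member's at B3LYP-D3(BJ)/def2-SVP and at ωB97M-V/def2-TZVP.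

How often such an estimate holds was counted on some computed cases of the class; for further cases it may hold less often.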